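Start at the reactant end of the path, before any bond has started to change. The molecule there is `COC1=C[C@@H](OC)C1=O`, and the whole change, with its reacting atoms labelled, is `CO[C:8]1=[CH:1][C@@H:3](OC)[C:4]1=O>>CO[C:8](/[CH:1]=[CH:3]/OC)=[C:4]=O`. The step drawn here, read from left to right, is an electrocyclic ring opening of a cyclobutenone to a vinylketene.

What does the reactant hold? Its ring has four carbons, C8, C1, C3 and C4 in that order, and C4 closes back onto C8. C8 and C1 share the ring's double bond. C3 is the saturated ring carbon, and C4 is the carbonyl carbon.

Which groups sit on these atoms? C8 carries a methoxy group. C1 carries one hydrogen. C3 carries one hydrogen and the second methoxy group, and it is a stereocentre as drawn. C4 carries the carbonyl oxygen. C8 and C3 are the two ring neighbours of C4, so a methoxy-bearing carbon stands on each side of the carbonyl carbon. C1 is the one ring atom with no bond to C4.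

Which bond is lost? C4-C3 breaks. This is the single bond between the carbonyl carbon and the saturated carbon that bears a methoxy group. It is the one bond that breaks in this step, and no bond appears between atoms that were apart in the reactant. The ring therefore opens to a chain of the same four carbons, and the product is an isomer of the reactant.

What becomes of the remaining ring bonds? C8-C1 drops to a single bond. C1-C3 rises to a double bond. C4-C8 rises to a double bond. No hydrogen moves, each methoxy oxygen stays on its carbon, and the carbonyl oxygen stays on C4.

What stands at the product end? It is the vinylketene `CO/[CH:3]=[CH:1]/[C:8](=[C:4]=O)OC`. Read along the chain, C3 bears its hydrogen and methoxy group and is doubly bonded to C1. C1 bears its hydrogen and is singly bonded to C8. C8 bears the other methoxy group and is doubly bonded to C4, and C4 is doubly bonded to its oxygen. The ketene unit is thus C8, C4 and that oxygen, with a methoxy group on C8, and the vinyl unit is C1 and C3, with a methoxy group on C3. C3 is no longer a stereocentre, and C4 now has just two neighbours, C8 and the oxygen.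

Counted from the minimum at the reactant end of the path, the energies are electronic, at B3LYP-D3(BJ)/def2-SVP in the gas phase; how far a bond has come is measured by the share made of its change in Wiberg bond order from end to end of the path. This step's barrier is 24.7 kcal/mol and its reaction energy +7.5 kcal/mol. The saddle point has C4-C3 at 2.18 Å (bond order 0.37).

The 632 steps of its class, computed alike, have a median of 59% for how far the breaking bond has come at the saddle point, and eight of ten lie between 56% and 63%; here it is 61%: this step lies inside that span. Halved at the median of their reaction energies, -1.5 kcal/mol, these steps show a median of 58% at the saddle points of the half with the lower reaction energies and of 60% in the other half: in this class the bonds have come less far at the saddle points of the steps with the lower reaction energies; this step is of the half with the higher reaction energies. Its class beside two others computed alike, in the order of their median reaction energies; each gives that median and the median of how far the bonds have come at the saddle points: a 1,3-dipolar cycloaddition of a nitrile sulfide to an alkyne, 205 steps: -75.4 kcal/mol, 18%; a Claisen-type [3,3]-sigmatropic rearrangement of an allyl vinyl or allyl aryl ether, sulfide or amine, 2,117 steps: -16.3 kcal/mol, 44%; this step's class, 632 steps: -1.5 kcal/mol, 59%. On a next step of this step's class allow for 4 points to either side of the class's median: eight of ten or more of its steps lie within that; less far the lower that next step's reaction energy.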